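Let us start with what sits on the reacting atoms. On one side of the board we draw `[CH:2]#[N+:7][S-:3]`: C2 at one end carries only a hydrogen, N7 in the middle has the positive formal charge, and S3 at the other end has the negative one. On the other side we draw `O=C/[CH:6]=[CH:1]/c1ccco1`: C6 carries the formyl group, C1 carries the furan ring, and a double bond joins the two. All four members of our series share this second partner.

Here is the difluoromethyl member as a whole reaction: `FC(F)[C:2]#[N+:7][S-:3].O=C/[CH:6]=[CH:1]/c1ccco1>>O=C[C@@H:6]1[C:2](C(F)F)=[N:7][S:3][C@H:1]1c1ccco1`. We read the changes off the drawing. C2-C6 forms, S3-C1 forms, and C6-C1 drops to a single bond. The triple bond drawn between C2 and N7 appears as a double bond in the product. So C2, N7, S3, C1 and C6 close into one ring, and the formyl group and the furan ring stay on their carbons as substituents. The group that we vary stays on C2, right beside the new bond to C6, with N7 between it and S3.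

Now the partners that differ. In `FC(F)[C:2]#[N+:7][S-:3]` the carbon on C2 bears two fluorines, in `N#CC[C:2]#[N+:7][S-:3]` that carbon bears a cyano group, and in `C[C:2]#[N+:7][S-:3]` it bears three hydrogens. We can sort the members from the drawings alone. The difluoromethyl and cyanomethyl groups carry atoms other than carbon and hydrogen, the methyl group carries only hydrogens, and the hydrogen member has no carbon on C2 at all.

Before any energy goes on the board, what should the group on C2 do? From the structures one would expect the electron-poor alkene to depend on how easily the dipole gives up electron density. One would expect a richer dipole to give a lower barrier. The forecaster reasoned that the hydrogen member would lie lowest, with the dipole unperturbed and nothing on C2 to get in the way of the bond to C6. The forecaster thought that the methyl group would give weak electronic help, and it thought that the group's place beside the aldehyde-bearing end would roughly cancel that help. The methyl member should then land just above the hydrogen member. The cyanomethyl group was thought to pull density from the dipole through its intervening carbon, and its barrier should stand higher again. The two fluorines should give the strongest withdrawal of the set, and the forecaster expected that the difluoromethyl member would have the highest barrier.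

Now we need numbers. What follows is electronic energy at ωB97M-V/def2-TZVP on geometries from B3LYP-D3(BJ)/def2-SVP in the gas phase wherever nothing else is named, with each barrier counted from the separated molecules. We take the four barriers in sequence. The blind forecast that the barriers would rise in the order the hydrogen member, the methyl member, the cyanomethyl member and the difluoromethyl member does not hold: in rising order of the barrier in electronic energy above the separated molecules at ωB97M-V/def2-TZVP//B3LYP-D3(BJ)/def2-SVP in the gas phase: the cyanomethyl member, 1.5 kcal/mol; the difluoromethyl member, 3.5 kcal/mol; the methyl member, 5.3 kcal/mol; the hydrogen member, 6.9 kcal/mol. Across the four members we have a range of 5.4 kcal/mol between the lowest and the highest value of the barrier in electronic energy above the separated molecules at ωB97M-V/def2-TZVP//B3LYP-D3(BJ)/def2-SVP in the gas phase in the series.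

What lies at the other side of the equation? In rising order of the reaction energy in electronic energy between the separate, relaxed molecules of the two sides at ωB97M-V/def2-TZVP//B3LYP-D3(BJ)/def2-SVP in the gas phase: the difluoromethyl member, -52.8 kcal/mol; the cyanomethyl member, -50.8 kcal/mol; the hydrogen member, -44.7 kcal/mol; the methyl member, -41.4 kcal/mol.

Does the reaction energy go along with the barrier here?

Among the four members, in four of the six pairs that differ in both, the lower barrier in electronic energy above the separated molecules at ωB97M-V/def2-TZVP//B3LYP-D3(BJ)/def2-SVP in the gas phase goes with the lower reaction energy between the separate, relaxed molecules of the two sides, in the other two with the higher: the two do not go one way together.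

We turn now to the transition states themselves, beginning with the new bond to sulfur. The optimised structures have S3-C1 measuring 2.87 Å at the transition state of the difluoromethyl member and S3-C1 measuring 2.84 Å at the transition state of the cyanomethyl member. The remaining pair has S3-C1 measuring 2.88 Å at the transition state of the hydrogen member and S3-C1 measuring 2.69 Å at the transition state of the methyl member.

Does the S3-C1 distance at the transition state go along with the barrier?

Among the four members, in two of the four pairs that differ in both, the lower barrier in electronic energy above the separated molecules at ωB97M-V/def2-TZVP//B3LYP-D3(BJ)/def2-SVP in the gas phase goes with the shorter S3-C1 distance at the transition state, in the other two with the longer: the two do not go one way together; in two further pairs the barrier differs though that distance does not.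

Our next measure concerns the two forming bonds. By bond order is meant the Wiberg bond order in the IAO basis, at B3LYP-D3(BJ)/def2-SVP. The transition state is early in all four members. The hydrogen member gives us a place to begin: C2-C6 has covered 32% of the way to its product bond order at the transition state of the hydrogen member, and S3-C1 has covered 25% of the way to its product bond order. We put the methyl member beside it: C2-C6 has covered 33% of the way to its product bond order at the transition state of the methyl member, and S3-C1 has covered 30% of the way to its product bond order. For the two remaining groups we write down the averages. On average the two forming bonds stand at 28% of their change in bond order at the transition state of the difluoromethyl member, and on average the two forming bonds stand at 27% of their change in bond order at the transition state of the cyanomethyl member.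

How evenly do the two forming bonds share the change across the series? In rising order of the synchronicity at the transition state: the hydrogen member, 0.87, and the difluoromethyl member, 0.88, and the cyanomethyl member, 0.89, about the same; the methyl member, 0.96.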